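What sits on and next to the reacting atoms can be read from the reaction as drawn, `CC(=O)[N-:2]/[N+:6](C)=[N:4]/C.COC[CH:8]=[CH2:9]>>COC[C@H:8]1[N:2](C(C)=O)[N:6](C)[N:4](C)[CH2:9]1`. The step drawn here, read from left to right, is a 1,3-dipolar cycloaddition of an azimine to an alkene.

The azimine `C/[N:4]=[N+:6](\C)[N-:2]C(C)=O` is an open chain of three nitrogen atoms with N6 in the middle. N2, at one end, carries an acetyl group and the formal negative charge. N6 carries a methyl group and the formal positive charge. N4, at the other end, carries a methyl group and is drawn doubly bonded to N6. The carbonyl carbon of the acetyl group is therefore the atom next to N2, and a methyl carbon is the atom next to each of N6 and N4. The alkene `[CH2:9]=[CH:8]COC` is the methyl ether of allyl alcohol, and its double bond joins C8 and C9. C8 bears one hydrogen and a methoxymethyl group, so a methylene carbon stands next to C8, and the ether oxygen is bonded to that methylene carbon. C9 is a terminal methylene end with two hydrogens and no other substituent.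

Two bonds form in this step: N4-C9 and N2-C8. The methylene end of the alkene is thus joined to the methyl-bearing nitrogen N4, and the substituted carbon C8 to the acetyl-bearing nitrogen N2. N4-N6 drops to a single bond, and C9-C8 drops to a single bond. The product `COC[C@@H:8]1[CH2:9][N:4](C)[N:6](C)[N:2]1C(C)=O` holds a new saturated ring of five atoms, with no formal charge on any atom. C8 is now a stereocentre, bearing hydrogen, the methoxymethyl group, N2 and C9.

On geometries from B3LYP-D3(BJ)/def2-SVP throughout: electronic energies in the gas phase, with barriers from the separated molecules. From M06-2X/def2-TZVP to ωB97M-V/def2-TZVP this step's barrier goes from 12.9 kcal/mol to 12.2 kcal/mol: by -0.7 kcal/mol. The 162 steps of its class computed alike show -0.6 kcal/mol in the median for that change, eight of ten between -1.4 kcal/mol and +0.2 kcal/mol: this step lies inside that span. The barrier at M06-2X/def2-TZVP with the class's median added came within 0.8 kcal/mol of the barrier at ωB97M-V/def2-TZVP in eight of ten or more of these steps: allow for as much on a next step of the class. For this step the sum is 12.3 kcal/mol and the barrier at ωB97M-V/def2-TZVP 12.2 kcal/mol: 0.1 kcal/mol apart, within the allowance; taken as it is, the barrier at M06-2X/def2-TZVP misses that at ωB97M-V/def2-TZVP by 0.7 kcal/mol; this step is itself among the 162 steps counted.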